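Which bonds change between the labelled atoms of `COC(=O)[c:1]1c(=O)o[cH:7][cH:6][cH:3]1.C/[CH:4]=[CH:5]/[N+](=O)[O-]>>COC(=O)[C@@:1]12C(=O)O[C@@H:7]([CH:6]=[CH:3]1)[C@H:4](C)[C@H:5]2[N+](=O)[O-]`, and where does the barrier of this step stand among its like?

C1 of the six-membered lactone ring carries the methyl ester group and has the lactone carbonyl carbon as one ring neighbour and C3 as the other. C7 carries a hydrogen and is bonded to the ring oxygen and to C6. In the second molecule, `C/[CH:4]=[CH:5]/[N+](=O)[O-]`, C5 carries the nitro group and C4 the methyl group, and each of these two alkene carbons also carries one hydrogen.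

As drawn, from left to right, this step is a Diels-Alder reaction of a 2-pyrone with an alkene.

The ring offers the four-carbon run C1, C3, C6, C7, with double bonds at C1-C3 and C6-C7 joined through C3-C6, and the alkene offers its double bond C5-C4. Two bonds form: C1-C5 joins the ester-bearing carbon to the nitro-bearing carbon, and C7-C4 joins the carbon beside the ring oxygen to the methyl-bearing carbon. C1-C3, C6-C7 and C5-C4 each drop to a single bond, while C3-C6 rises to a double bond. New in the product is a six-membered carbon ring of C1, C3, C6, C7, C4 and C5, spanned between C1 and C7 by the lactone bridge of carbonyl carbon and oxygen. C1 now bears four carbons: the ester carbon, the lactone carbonyl carbon, C3 and C5. C7 now bears its hydrogen, the ring oxygen, C6 and C4.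

Both barriers are electronic energies in the gas phase, counted from the separated molecules, on geometries from B3LYP-D3(BJ)/def2-SVP. This step's barrier is 12.2 kcal/mol at B3LYP-D3(BJ)/def2-SVP and 18.8 kcal/mol at B3LYP-D3(BJ)/def2-TZVP: it moves by +6.6 kcal/mol. Its class, 180 steps computed alike, has a median of +4.8 kcal/mol for that change, with eight of ten from +4.0 kcal/mol to +6.1 kcal/mol: this step lies over the upper end of that span. The barrier at B3LYP-D3(BJ)/def2-TZVP of a next step computed alike is estimated by its barrier at B3LYP-D3(BJ)/def2-SVP with the class's median added, give or take 1.3 kcal/mol: the sum lay that near in eight of ten or more of the steps counted. Left as it stands, this step's 12.2 kcal/mol at B3LYP-D3(BJ)/def2-SVP lies 6.6 kcal/mol from its barrier at B3LYP-D3(BJ)/def2-TZVP; adding the median gives 17.0 kcal/mol and leaves 1.8 kcal/mol: outside the allowance. This step is one of the 180 steps counted.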